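As drawn, the reaction is `C[N+:1](=[CH2:5])[CH-:9][C:8](C#N)=[C:6](C)[CH3:2]>>C[N:1]([CH3:5])/[CH:9]=[C:8](/C#N)[C:6](C)=[CH2:2]`; on the left, the methylene carbon C5 stands on the positively charged nitrogen N1, and the methyl carbon C2 stands on C6.

As drawn, from left to right, this step is a [1,6] shift of hydrogen from a methyl group, cis to the dipole on the far carbon of the vinyl group, to the methylene end of a vinyl azomethine ylide, giving an N-methyl-1-aminodiene.

The reactant is the open-chain ylide `[CH2:5]=[N+:1](C)[CH-:9][C:8](C#N)=[C:6](C)[CH3:2]`, with a formal plus charge on N1 and a formal minus charge on C9. The atoms between the two reacting carbons are C6, C8, C9 and N1, in that order. A cyano group sits on C8, right next to the negatively charged C9. A second methyl group sits on C6, and N1 carries a methyl group of its own.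

The product is the neutral aminodiene `[CH2:2]=[C:6](C)/[C:8](C#N)=[CH:9]\[N:1](C)[CH3:5]`, and the formal charges on N1 and C9 are gone. New on the product side is H2-C5; gone is H2-C2. C5 has gained a third hydrogen and is now a methyl group, which makes N1 the nitrogen of a dimethylamino group. C2 is left with two hydrogens and is now the methylene end of the diene. N1-C5 drops to a single bond and C2-C6 rises to a double bond. C6-C8 drops to a single bond and C8-C9 rises to a double bond. As drawn, N1 and the cyano group stand trans across C8-C9.

For both reaction energies the reactant side's energy is taken off the product side's: a difference between the reactant and the product, each at its lowest located minimum; the class is one in which one molecule becomes another; a single level serves throughout, B3LYP-D3(BJ)/def2-SVP in the gas phase, for geometries and harmonic frequencies too. A correction of +1.2 kcal/mol leads from this step's reaction energy of -23.4 kcal/mol in electronic energy to -22.2 kcal/mol with zero-point energy. Zero-point energy is what vibrations hold even at absolute zero, and the correction is its change from the reactant side to the product side; no molecule is gained or lost here, so the correction reflects stiffer or softer vibrations, not more or fewer of them. Leaving the class aside and counting all 17,607 computed steps in which one molecule becomes another, none larger than 26 non-hydrogen atoms, 0.0 kcal/mol is the median correction, and from -0.9 kcal/mol to +1.9 kcal/mol lie four in five; without a class to go by, the rule by the count of molecules gives the estimate: the electronic reaction energy itself, with a margin of 1.9 kcal/mol. In this class by itself 127 steps are counted: a median correction of +1.0 kcal/mol, with four in five from +0.6 kcal/mol to +1.6 kcal/mol; this step's own correction lies inside that range. For a further step of the class: add 1.0 kcal/mol to its electronic reaction energy to obtain the one with zero-point energy; margin 0.6 kcal/mol, and at least four in five of the counted corrections lie that near the median; it is the correction's spread that the margin measures: how accurate the reaction energy is at this level is another matter; the class's margin, 0.6 kcal/mol, is more than half of its median correction's 1.0 kcal/mol: the class's rule tells the sign of the correction rather than its size. Worked on this step, the rule by the count of molecules keeps -23.4 kcal/mol; the calculation has -22.2 kcal/mol; the two lie 1.2 kcal/mol apart, inside the count's margin of 1.9 kcal/mol. Worked with the class's median, -23.4 kcal/mol plus 1.0 kcal/mol comes to -22.4 kcal/mol, which lies 0.2 kcal/mol from the computed -22.2 kcal/mol, inside the class's margin of 0.6 kcal/mol; here the class's rule comes nearer.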